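Seeing the two structures, a forecaster would ask first which of their atoms could join. The reaction as drawn is `CC[N+:1](=[CH2:5])[O-:7].c1coc(C[C:3]#[CH:6])n1>>CC[N:1]1[CH2:5][C:3](Cc2ncco2)=[CH:6][O:7]1`. The step drawn here, read from left to right, is a 1,3-dipolar cycloaddition of a nitrone to an alkyne. Partner A is `[CH2:5]=[N+:1]([O-:7])CC`, which bears N1, C5 and O7, and partner B is `[CH:6]#[C:3]Cc1ncco1`, which bears C3 and C6. In partner A, N1 carries the ethyl group and stands between the methylene carbon C5 and the oxygen O7, with a formal positive charge on N1 and a formal negative charge on O7. In partner B, the triple bond joins the terminal carbon C6 to the internal carbon C3, and C3 carries a methylene link to the oxazole ring. Two bonds form, C5-C3 and O7-C6. C5-N1 drops to a single bond, and C3-C6 drops to a double bond. The new ring holds five atoms: N1, C5, C3, C6 and O7.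

The forecaster thought the unsubstituted carbon C5 should keep partner A reactive. The triple bond of partner B was thought to carry neither a strongly withdrawing nor a strongly donating group. The forecaster pictured the group on C3 as a weakly withdrawing alkyl substituent. The forecaster judged the frontier-orbital match moderate, and it expected the barrier to answer to that match. It reasoned that the substituent at C3 should add somewhat to the barrier. For the two new bonds, the forecaster reasoned that C5 would have to reach the substituted carbon C3, while O7 would attack the open terminal carbon C6. It expected C5-C3 to be somewhat longer than O7-C6 at the transition state. The forecaster reasoned that trading two pi bonds for two sigma bonds should release much energy. It expected that release to draw the transition state toward the reactants, and it expected both new bonds to be well developed there all the same. The forecaster judged the transition state central.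

The height of the climb comes first. Unless the sentence names something else, read every energy as electronic energy at ωB97M-V/def2-TZVP on geometries from B3LYP-D3(BJ)/def2-SVP in the gas phase and every barrier as measured from the complex of the two partners. The climb comes out as a barrier of 19.4 kcal/mol in electronic energy above the complex of the two partners at ωB97M-V/def2-TZVP//B3LYP-D3(BJ)/def2-SVP in the gas phase. The blind forecast of 17.5 kcal/mol for the barrier in electronic energy above the complex of the two partners at ωB97M-V/def2-TZVP//B3LYP-D3(BJ)/def2-SVP in the gas phase came out 1.9 kcal/mol too low, which counts as a hit. Across the whole step, the calculation places a -43.6 kcal/mol reaction energy in electronic energy between the minima at the two ends of the path at ωB97M-V/def2-TZVP//B3LYP-D3(BJ)/def2-SVP in the gas phase.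

Next comes the geometry of the saddle point, where the reacting atoms form a ring of five atoms. The path runs in one stage, over a saddle point with a single imaginary frequency of 430i cm-1. The optimised structure has C5-C3 measuring 2.15 Å at the transition state. The forecast of 2.28 Å for C5-C3 came out 0.13 Å too long, which counts as a hit. On the oxygen side it has O7-C6 measuring 2.10 Å. The forecast of 2.18 Å for O7-C6 came out 0.08 Å too long, which counts as a hit. For scale, the new ring has C5-C3 measuring 1.51 Å at the product end of the path and O7-C6 measuring 1.36 Å.

What remains is how far the electrons have gone in reorganising. For this question, the charges are IAO charges and the bond orders are of Wiberg's kind, in the IAO basis, at B3LYP-D3(BJ)/def2-SVP. The bonds of the starting frameworks stand at a C5-N1 bond order of 1.39 at the transition state, a C3-C6 bond order of 2.47 and an N1-O7 bond order of 1.23. Between the partners, partner A has given up 0.04 e of charge at the transition state, and partner B has taken up 0.04 e of charge at the transition state. The forming bonds show a C5-C3 bond order of 0.36 at the transition state and an O7-C6 bond order of 0.34, with a synchronicity of 0.92 at the transition state. C5-C3 has covered 36% of the way to its product bond order at the transition state, and O7-C6 has covered 30% of the way to its product bond order. The two forming bonds have made 33% of their change in bond order on average. The blind forecast that the transition state would be central does not hold: this is an early transition state.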